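`C/[C:5](=[N:9]\c1cc(F)cc(F)c1)[O:3][c:1]1ccccc1`

On the left-hand structure, C5 carries a methyl group, a double bond to N9 and a single bond to O3. N9 bears a phenyl ring with two fluorines, and O3 bears a plain phenyl ring through its carbon C1. The drawn step runs `C/[C:5](=[N:9]\c1cc(F)cc(F)c1)[O:3][c:1]1ccccc1>>C[C:5]([N:9](c1cc(F)cc(F)c1)[c:1]1ccccc1)=[O:3]`. As drawn, from left to right, this step is a Chapman rearrangement. The plain phenyl ring moves from O3 to N9: C1-N9 forms and C1-O3 breaks. O3-C5 rises to a double bond and C5-N9 drops to a single bond.

The forecaster reasoned that N9 would attack C1 in a tight ring that also holds O3 and C5. It reasoned that the plain phenyl ring would be a poor acceptor for the negative charge building on it. The forecaster thought the two fluorines would weaken N9 as a nucleophile. It expected both points to push the barrier up. The forecaster reasoned that an amide should be a stronger arrangement than an imidate. It expected the aryl move from oxygen to nitrogen to cost little. It concluded that the step should run clearly downhill.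

Now for figures: what follows is electronic energy at ωB97M-V/def2-TZVP on geometries from B3LYP-D3(BJ)/def2-SVP in the gas phase wherever nothing else is named, with each barrier counted from the reactant at its lowest located minimum. How high is the step? The calculation finds a barrier in electronic energy above the reactant at its lowest located minimum at ωB97M-V/def2-TZVP//B3LYP-D3(BJ)/def2-SVP in the gas phase that comes to 44.2 kcal/mol. The blind forecast of 38.0 kcal/mol for the barrier in electronic energy above the reactant at its lowest located minimum at ωB97M-V/def2-TZVP//B3LYP-D3(BJ)/def2-SVP in the gas phase came out 6.2 kcal/mol too low.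

That figure is the bare one, and the next rung of the ladder is a barrier in electronic energy with zero-point energy above the reactant at its lowest located minimum at ωB97M-V/def2-TZVP//B3LYP-D3(BJ)/def2-SVP in the gas phase that comes to 42.6 kcal/mol. After it comes a barrier in enthalpy above the reactant at its lowest located minimum at ωB97M-V/def2-TZVP//B3LYP-D3(BJ)/def2-SVP in the gas phase that comes to 42.5 kcal/mol. The rung a chemist tends to quote next is a barrier in free energy (harmonic, 1 atm) above the reactant at its lowest located minimum at ωB97M-V/def2-TZVP//B3LYP-D3(BJ)/def2-SVP in the gas phase that comes to 43.7 kcal/mol. Treating the soft vibrations separately brings a barrier in free energy (low modes after Grimme, 1 atm) above the reactant at its lowest located minimum at ωB97M-V/def2-TZVP//B3LYP-D3(BJ)/def2-SVP in the gas phase that comes to 43.0 kcal/mol.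

The standard state is the reference concentration to which the free energy of a dissolved species is tied. On that footing the harmonic route gives a barrier in free energy (harmonic, 1 M) above the reactant at its lowest located minimum at ωB97M-V/def2-TZVP//B3LYP-D3(BJ)/def2-SVP in the gas phase that comes to 43.7 kcal/mol. The route with the soft vibrations treated separately gives a barrier in free energy (low modes after Grimme, 1 M) above the reactant at its lowest located minimum at ωB97M-V/def2-TZVP//B3LYP-D3(BJ)/def2-SVP in the gas phase that comes to 43.0 kcal/mol.

Now the choice of method, with the structures left untouched. On the geometries optimised at B3LYP-D3(BJ)/def2-SVP, the saddle point's and those of the minima on both sides, the barrier in electronic energy above the reactant at its lowest located minimum in the gas phase comes to 42.5 kcal/mol at B3LYP-D3(BJ)/def2-SVP, 46.6 kcal/mol at M06-2X/6-311+G(d,p), 47.3 kcal/mol at M06-2X/6-31G(d), 42.1 kcal/mol at PBE0-D3(BJ)/def2-SVP and 44.2 kcal/mol at ωB97M-V/def2-TZVP. Taking the method used for the geometries as the starting line, in electronic energy in the gas phase, the change from B3LYP-D3(BJ)/def2-SVP to PBE0-D3(BJ)/def2-SVP//B3LYP-D3(BJ)/def2-SVP moves the barrier, counted from the reactant at its lowest located minimum, by 0.4 kcal/mol, which counts as about the same. For the first of the two remaining comparisons, in electronic energy in the gas phase, the change from B3LYP-D3(BJ)/def2-SVP to M06-2X/6-31G(d)//B3LYP-D3(BJ)/def2-SVP raises the barrier, counted from the reactant at its lowest located minimum, by 4.8 kcal/mol. For the second, in electronic energy in the gas phase, the change from B3LYP-D3(BJ)/def2-SVP to M06-2X/6-311+G(d,p)//B3LYP-D3(BJ)/def2-SVP raises the barrier, counted from the reactant at its lowest located minimum, by 4.1 kcal/mol.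

Last comes where the step leads. The path ends with a reaction energy of -13.0 kcal/mol in electronic energy between the minima at the two ends of the path at ωB97M-V/def2-TZVP//B3LYP-D3(BJ)/def2-SVP in the gas phase. The geometry method gives a reaction energy of -14.4 kcal/mol in electronic energy between the minima at the two ends of the path at B3LYP-D3(BJ)/def2-SVP in the gas phase. A further count gives a reaction energy of -13.8 kcal/mol in electronic energy between the separate, relaxed molecules of the two sides at ωB97M-V/def2-TZVP//B3LYP-D3(BJ)/def2-SVP in the gas phase. The blind forecast of -17.0 kcal/mol for the reaction energy in electronic energy between the separate, relaxed molecules of the two sides at ωB97M-V/def2-TZVP//B3LYP-D3(BJ)/def2-SVP in the gas phase came out 3.2 kcal/mol too low.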